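`C1CC([C:2]2=[CH:4][CH2:3][N:5]=[N:7][CH2:9]2)C1>>C1CC([C:2]([CH:4]=[CH2:3])=[CH2:9])C1.[N:7]#[N:5]`

`[CH:4]1=[CH:2][CH2:9][N:7]=[N:5][CH2:3]1>>[CH:4]([CH:2]=[CH2:9])=[CH2:3].[N:7]#[N:5]`

Taken from left to right as drawn, the one reaction is a retro-Diels-Alder loss of dinitrogen from a 3,6-dihydropyridazine to a diene and so is the other.

The cyclobutyl member and the hydrogen member share one ring skeleton: each left-hand side is a single molecule built on a six-membered ring with two adjacent nitrogen atoms. Going round that ring, the atoms are C2, C4, C3, N5, N7 and C9. Each right-hand side is two separate molecules: an open-chain diene with C9, C2, C4 and C3 in a row, and dinitrogen, made up of N5 and N7. The bond changes are the same for both members. C9-N7 breaks, and C3-N5 breaks. C9-C2 rises to a double bond, and C4-C3 rises to a double bond. C2-C4 drops to a single bond. N5-N7 rises to a triple bond.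

The one group that is changed stands on C2: a cyclobutyl group, joined through one of its ring carbons, in the cyclobutyl member, and a hydrogen atom in the hydrogen member. C2 is itself an atom whose bonds change, and it is next to C9, the carbon that loses its bond to N7. C2 is two bonds from C3, with C4 between them. On the right-hand side the diene carries the group on its inner carbon C2, between C9 and C4.

Either member's reaction energy is a difference between the separate, relaxed molecules of the two sides: right-hand side less left-hand side; the four numbers rest on the structures optimised in the gas phase; neither the kind of energy nor the level changes: each number is an electronic reaction energy at B3LYP-D3(BJ)/def2-SVP; lower means further towards the negative; at 1.0 kcal/mol or less apart, two reaction energies are too close to call.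

In the gas phase the cyclobutyl member shows a reaction energy of -30.5 kcal/mol, the hydrogen member one of -32.3 kcal/mol; the hydrogen member's reaction energy is the lower of the two, by 1.8 kcal/mol.

The cyclobutyl member has a reaction energy of -28.6 kcal/mol in a conductor-like polarizable continuum model of toluene, the hydrogen member one of -30.4 kcal/mol: the hydrogen member is lower in reaction energy by 1.8 kcal/mol.

The hydrogen member's reaction energy less the cyclobutyl member's equals the energy of an exchange on paper, in which the hydrogen member's reaction runs forwards and the cyclobutyl member's backwards.

Between the gas phase and the conductor-like model of toluene the shifts in reaction energy are +1.9 kcal/mol for the cyclobutyl member, +1.9 kcal/mol for the hydrogen member; the difference is -1.8 kcal/mol both times: unchanged to the tenth.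

In this class, where 315 pairs of 253 reactions are counted, by size, reaction energies shift by 1.7 kcal/mol in the median and differences change by 0.2 kcal/mol; eight in ten differences change by no more than 0.4 kcal/mol; 240 pairs can be ranked in the gas phase, and in the conductor-like model of toluene the ranking is unchanged in 233, reversed in none and lost, as too close, in 7; this pair is part of that count.

Given a further pair from this class, carry the difference in the gas phase over unchanged; eight times out of ten the difference in the conductor-like model of toluene lies within 0.4 kcal/mol of that; of the 240 ranked pairs the ranking survives in 233; the 0.2 kcal/mol of a difference compares with 1.7 kcal/mol for a reaction energy on its own: at least double; the accuracy of the continuum model is not what these counts test.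

In this pair the difference is the same to the tenth at both settings, within the rule's 0.4 kcal/mol; the ranking is the same both times: the hydrogen member lies lower in the gas phase and in the conductor-like model of toluene.

How often such an estimate holds was counted on some computed cases of the class; for further cases it may hold less often.

B3LYP-D3(BJ)/def2-SVP puts the gas-phase reaction energies too high: on the same geometries ωB97M-V/def2-TZVP gives -35.6 kcal/mol for the cyclobutyl member and -37.0 kcal/mol for the hydrogen member.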